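Which of all the numbers that can be quoted for this step is "the barrier"?

Start with the drawing: `Fc1cc(F)cc([C:7]2=[C:8](Cl)[C@@H:9]3CC[C@H:4]2[C:5]3=[O:6])c1>>[O+:6]#[C-:5].Fc1cc(F)cc([C:7]2=[CH:4]CC[CH:9]=[C:8]2Cl)c1`. The carbonyl carbon C5, with its oxygen O6, forms a one-atom bridge between C4 and C9. C4 is also bonded to C7, and C7 carries the phenyl ring with its two fluorines. C9 is also bonded to C8, and C8 carries the chlorine. C4 and C9 are linked a second way, through two methylene carbons. Comparing the two sides, C9-C5 and C4-C5 both break, and C5 departs with O6. C9-C8 rises to a double bond, C7-C4 rises to a double bond, C5-O6 rises to a triple bond, and C8-C7 drops to a single bond.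

The step drawn here, read from left to right, is a cheletropic loss of carbon monoxide from a cyclic ketone to a diene.

So the questions are these. How high is the climb to the saddle point? How far does that figure move with the kind of energy? What do other levels of theory give on the same geometries? What does a surrounding medium do?

The setting, unless another is named: electronic energy, ωB97M-V/def2-TZVP//B3LYP-D3(BJ)/def2-SVP, the gas phase, with a barrier measured from the reactant at its lowest located minimum. The calculation gives the step a barrier of 38.6 kcal/mol above the reactant at its lowest located minimum, in electronic energy at ωB97M-V/def2-TZVP//B3LYP-D3(BJ)/def2-SVP in the gas phase.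

Now go through the kinds of energy, one at a time. Vibrations enter next, and the step shows a barrier of 35.8 kcal/mol above the reactant at its lowest located minimum, in electronic energy with zero-point energy at ωB97M-V/def2-TZVP//B3LYP-D3(BJ)/def2-SVP in the gas phase. Enthalpy brings a barrier of 36.3 kcal/mol above the reactant at its lowest located minimum, in enthalpy at ωB97M-V/def2-TZVP//B3LYP-D3(BJ)/def2-SVP in the gas phase. Going on to free energy, the step stands at a barrier of 35.1 kcal/mol above the reactant at its lowest located minimum, in free energy (harmonic, 1 atm) at ωB97M-V/def2-TZVP//B3LYP-D3(BJ)/def2-SVP in the gas phase.

The treatment of low modes after Grimme places the entropy of each vibration between that of a harmonic oscillator and that of a free rotor, closer to the rotor the softer the vibration, and it leaves zero-point energy and enthalpy harmonic. That treatment brings a barrier of 35.4 kcal/mol above the reactant at its lowest located minimum, in free energy (low modes after Grimme, 1 atm) at ωB97M-V/def2-TZVP//B3LYP-D3(BJ)/def2-SVP in the gas phase. The standard state comes at the end of this line, with a barrier of 35.1 kcal/mol above the reactant at its lowest located minimum, in free energy (harmonic, 1 M) at ωB97M-V/def2-TZVP//B3LYP-D3(BJ)/def2-SVP in the gas phase. The low-mode treatment on that standard state brings a barrier of 35.4 kcal/mol above the reactant at its lowest located minimum, in free energy (low modes after Grimme, 1 M) at ωB97M-V/def2-TZVP//B3LYP-D3(BJ)/def2-SVP in the gas phase.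

Next, keep the structures and change the level. With the saddle point and the minima on both sides kept as optimised at B3LYP-D3(BJ)/def2-SVP, the barrier in electronic energy above the reactant at its lowest located minimum in the gas phase comes to 36.5 kcal/mol at B3LYP-D3(BJ)/def2-SVP, 36.0 kcal/mol at M06-2X/6-311+G(d,p), 40.5 kcal/mol at PBE0-D3(BJ)/def2-TZVP, 40.8 kcal/mol at ωB97X-D/6-311+G(d,p) and 38.6 kcal/mol at ωB97M-V/def2-TZVP. Each of these can also be read as a shift. Set against B3LYP-D3(BJ)/def2-SVP, M06-2X/6-311+G(d,p)//B3LYP-D3(BJ)/def2-SVP moves the barrier, counted from the reactant at its lowest located minimum, by 0.5 kcal/mol: the two values count as about the same; both barriers are in electronic energy in the gas phase. Next, set against B3LYP-D3(BJ)/def2-SVP, PBE0-D3(BJ)/def2-TZVP//B3LYP-D3(BJ)/def2-SVP raises the barrier, counted from the reactant at its lowest located minimum, by 4.0 kcal/mol; both barriers are in electronic energy in the gas phase. Likewise, set against B3LYP-D3(BJ)/def2-SVP, ωB97X-D/6-311+G(d,p)//B3LYP-D3(BJ)/def2-SVP raises the barrier, counted from the reactant at its lowest located minimum, by 4.3 kcal/mol; both barriers are in electronic energy in the gas phase.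

The surrounding medium is the last thing to vary. Going from the gas phase to a conductor-like polarizable continuum model of toluene at B3LYP-D3(BJ)/def2-SVP, in electronic energy, moves the barrier, counted from the reactant at its lowest located minimum, by 0.7 kcal/mol: the two values count as about the same. With the second model of that solvent, going from the gas phase to the SMD (solvation model based on density) continuum model of toluene at B3LYP-D3(BJ)/def2-SVP, in electronic energy, raises the barrier, counted from the reactant at its lowest located minimum, by 1.9 kcal/mol. Turning to the other solvent, going from the gas phase to a conductor-like polarizable continuum model of acetonitrile at B3LYP-D3(BJ)/def2-SVP, in electronic energy, raises the barrier, counted from the reactant at its lowest located minimum, by 1.2 kcal/mol. With its second model, going from the gas phase to the SMD (solvation model based on density) continuum model of acetonitrile at B3LYP-D3(BJ)/def2-SVP, in electronic energy, raises the barrier, counted from the reactant at its lowest located minimum, by 2.3 kcal/mol.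

Where does the step lead? The step has a reaction energy of 7.7 kcal/mol between the minima at the two ends of the path, in electronic energy at ωB97M-V/def2-TZVP//B3LYP-D3(BJ)/def2-SVP in the gas phase. The calculation also shows a reaction energy of 10.9 kcal/mol between the minima at the two ends of the path, in electronic energy at B3LYP-D3(BJ)/def2-SVP in the gas phase.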